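How does the step `C=C[NH:9][O:4][CH3:7]>>C=C[N@H+:9]([O-:4])[CH3:7]` work, bond by bond, and what barrier does it carry?

Two bonds are the place to begin: C7-N9 has to be made and C7-O4 has to be broken. The steps classed with this one are steps that start from one molecule, taken from two public data sets and computed anew; they share one pattern of bonds with it: a carbon-nitrogen bond forms and a carbon-oxygen bond breaks. The class takes in which changing bonds share an atom and leaves out all else in a structure; in size the members go up to 10 non-hydrogen atoms.

Take the reactant atom by atom. It is a small open chain of five non-hydrogen atoms, with no formal charge anywhere. At one end stands a vinyl group, two carbons joined by a double bond, and its inner carbon is attached to N9. N9 also bears one hydrogen and a single bond to O4. O4 has two neighbours, N9 and C7, and C7 is a methyl carbon with three hydrogens. That methyl carbon is the atom the two changing bonds share. In the reactant it is tied to O4 alone among the heavy atoms, and N9 and C7 are both neighbours of O4, so the new bond joins two atoms that O4 holds apart. In the product, C7-N9 is the new bond. N9 now bears four different groups, the vinyl group, the hydrogen, the methyl group and O4, and it carries a formal positive charge, with its configuration fixed in the drawing. O4 has N9 as its sole neighbour and carries a formal negative charge.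

The two barriers told here count from the minimum at the reactant end of the path; in this class one molecule passes through the saddle point; all at B3LYP-D3(BJ)/def2-SVP, geometries and harmonic frequencies too, as an ideal gas at 298.15 K and 1 atm. A Gibbs free energy of activation adds to the electronic barrier the changes in zero-point energy, thermal enthalpy and, times minus the temperature, entropy. This step's barrier is 76.7 kcal/mol in electronic energy and 75.3 kcal/mol in free energy: a correction of -1.4 kcal/mol. Over 111 counted steps of the class: a median correction of -1.6 kcal/mol, -2.4 kcal/mol to -0.5 kcal/mol for four in five; this step's correction lies inside that range. A margin of 1.1 kcal/mol around the electronic barrier less 1.6 kcal/mol took in at least four in five of these steps: keep it for a further step. Checked on this step itself: 75.1 kcal/mol from the rule, 75.3 kcal/mol from the calculation, a distance of 0.2 kcal/mol, inside the margin.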